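Student: For the step `C[C:6]#[N+:8][O-:7].C[C:5](C)=[N:4]C(F)(F)F>>C[C:6]1=[N:8][O:7][C:5](C)(C)[N:4]1C(F)(F)F`, which bonds change, and how high is the barrier?

Tutor: Start with the bonds. Two bonds have to form, C6-N4 and O7-C5, and they close a five-membered ring that also holds N8. N4-C5 drops to a single bond. C6-N8 is drawn triple on the left and double on the right. The step drawn here, read from left to right, is a 1,3-dipolar cycloaddition of a nitrile oxide to an imine.

Now the two molecules. Partner A is `C[C:6]#[N+:8][O-:7]`, which bears C6, O7 and N8, and partner B is `C[C:5](C)=[N:4]C(F)(F)F`, which bears N4 and C5. A methyl group sits on C6, C5 carries two methyl groups, and N4 carries the trifluoromethyl group. Three questions are open at this point. How far apart are the reacting atoms at the transition state? Has one new bond come further than the other? And what does it cost to bring the partners into shape?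

Take the geometry. The optimised saddle point has C6-N4 at 2.10 Å and O7-C5 at 2.16 Å at the transition state. The finished ring has a C6-N4 distance of 1.41 Å at the product end of the path and an O7-C5 distance of 1.44 Å.

To say how far each bond has come, we need a convention: the charges are IAO charges and the bond orders are of Wiberg's kind, in the IAO basis, at B3LYP-D3(BJ)/def2-SVP. The saddle point carries C6-N4 with a bond order of 0.30 at the transition state and O7-C5 with a bond order of 0.26. On average the two forming bonds stand at 29% of their change in bond order. O7-C5 and C6-N4 are about equally far along at the transition state, with a synchronicity of 1.00 at the transition state. This is an early transition state, and along the path the bonds change in one stage.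

Which partner gives electrons to the other? Compare the frontier orbitals: the gap from the HOMO of partner A to the LUMO of partner B at B3LYP-D3(BJ)/def2-SVP, 5.6 eV, is smaller than the gap from the HOMO of partner B to the LUMO of partner A at B3LYP-D3(BJ)/def2-SVP, 8.5 eV.

Next come the energies, and here energies are given in electronic energy at ωB97X-D/def2-SVP//B3LYP-D3(BJ)/def2-SVP in the gas phase, unless something else is named, and a barrier is counted from the separated molecules. What does the bending cost each partner? The electronic distortion energy of partner B at B3LYP-D3(BJ)/def2-SVP in the gas phase, 5.0 kcal/mol, is smaller than that of partner A, 22.7 kcal/mol. Between the bent partners the calculation finds an electronic interaction energy of -22.1 kcal/mol between the two distorted partners at the transition state at B3LYP-D3(BJ)/def2-SVP in the gas phase.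

So how high is the barrier? The computed answer is a barrier in electronic energy above the separated molecules at ωB97X-D/def2-SVP//B3LYP-D3(BJ)/def2-SVP in the gas phase that comes to 9.0 kcal/mol. And where does the step end? It ends with a reaction energy in electronic energy between the separate, relaxed molecules of the two sides at ωB97X-D/def2-SVP//B3LYP-D3(BJ)/def2-SVP in the gas phase that comes to -46.6 kcal/mol.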